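Two methyl groups, a pyridine ring and a hydroxyl group sit on or next to the reacting atoms of `[CH3:4][OH:5].C[C:9](C)=[N:1]c1ccncc1>>[CH2:4]=[O:5].C[CH:9](C)[NH:1]c1ccncc1`.

As drawn, from left to right, this step is an uncatalysed transfer of two hydrogens from an alcohol to an imine.

What is the alcohol? It is methanol, `[CH3:4][OH:5]`. Its carbon, C4, bears three hydrogens, H4 among them, and is joined to the oxygen O5. O5 bears H5, the hydroxyl hydrogen.

What is the imine? It is `C[C:9](C)=[N:1]c1ccncc1`. Its carbon, C9, carries two methyl groups and no hydrogen, and a double bond joins it to N1. N1 carries no hydrogen either. Its remaining bond goes to a carbon of a six-membered pyridine ring, para to the ring nitrogen, and that ring nitrogen is a separate atom from N1.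

Which bonds break? Two do: H4-C4 breaks and O5-H5 breaks. The alcohol gives up one hydrogen from its carbon and one from its oxygen.

Which bonds form? Two do: H4-C9 forms at the carbon of the imine, and H5-N1 forms at its nitrogen. The hydrogen from carbon goes to carbon, and the hydrogen from oxygen goes to nitrogen.

What happens between the heavier atoms? C4-O5 rises to a double bond, and C9-N1 drops to a single bond. No bond of the pyridine ring or of the two methyl groups changes.

What is new in the products? Formaldehyde, `C=O`, has its carbon-oxygen double bond. The other product, `C[CH:9](C)[NH:1]c1ccncc1`, is a secondary amine: C9 now bears a hydrogen beside its two methyl groups, and N1 bears a hydrogen beside the ring.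

Counted from the separated molecules; in this class two molecules meet at the saddle point; all at B3LYP-D3(BJ)/def2-SVP in the gas phase, the geometries and harmonic frequencies too.

Zero-point energy is what a molecule's vibrations keep at absolute zero; a barrier takes in its change from starting point to saddle point.

19.8 kcal/mol in electronic energy, 19.2 kcal/mol with zero-point energy: a correction of -0.6 kcal/mol.

Over 76 counted reactions of the class: a median of -1.3 kcal/mol, -2.0 kcal/mol to -0.7 kcal/mol for four in five.

What to try on a further reaction of the class: take off 1.3 kcal/mol, allow a margin of 0.7 kcal/mol; at least four cases in five stayed inside that.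

19.8 kcal/mol less 1.3 kcal/mol leaves 18.5 kcal/mol; computed: 19.2 kcal/mol; the gap, 0.7 kcal/mol, lies inside the margin.

How often such an estimate holds was counted on some computed cases of the class; for further cases it may hold less often.

B3LYP-D3(BJ)/def2-SVP puts this step's electronic barrier too low: on the same geometries ωB97M-V/def2-TZVP gives 31.5 kcal/mol.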